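`COC(=O)[N:8]=[N+:2]=[N-:6].COC(=O)C[C:3](C)=[CH2:7]`

If the group on C3 of the alkene changes from (methoxycarbonyl)methyl to dimethoxymethyl, what happens to this cycloaddition?

Take the reaction as drawn, `COC(=O)[N:8]=[N+:2]=[N-:6].COC(=O)C[C:3](C)=[CH2:7]>>COC(=O)C[C@@:3]1(C)[N:6]=[N:2][N:8](C(=O)OC)[CH2:7]1`: the two bonds that form are N8-C7 and N6-C3. N8-N2 drops to a single bond, and C7-C3 drops to a single bond. The three nitrogens and the two alkene carbons then close a five-membered ring.

Both members use the same azide, `COC(=O)[N:8]=[N+:2]=[N-:6]`. The (methoxycarbonyl)methyl member has the alkene `[CH2:7]=[C:3](C)CC(=O)OC`, and the dimethoxymethyl member has the alkene `[CH2:7]=[C:3](C)C(OC)OC`. In each alkene, C7 is a methylene end, and C3 bears a methyl group and the group that varies. In the first case, that group reaches C3 through a methylene carbon carrying the ester group. In the second, it reaches C3 through a carbon carrying two methoxy groups. The change therefore sits directly on an atom that gains a bond, as C3 is one end of the new bond N6-C3.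

That leaves three questions. What does the change do to the barrier? At the transition state, how far has N6-C3 come, and how far has N8-C7 come, out at the methylene end? Where does each step finish?

For the energies, unless something else is named, barriers are counted from the separated molecules and given in electronic energy, in the gas phase, at ωB97M-V/def2-TZVP//B3LYP-D3(BJ)/def2-SVP. Going from the (methoxycarbonyl)methyl member to the dimethoxymethyl member lowers the barrier in electronic energy above the separated molecules at ωB97M-V/def2-TZVP//B3LYP-D3(BJ)/def2-SVP in the gas phase by 2.0 kcal/mol, from 21.6 kcal/mol to 19.6 kcal/mol.

Now look at the two transition states. For the progress of the bonds, the bond orders are of Wiberg's kind, in the IAO basis, at B3LYP-D3(BJ)/def2-SVP. Begin with N6-C3, on the carbon that carries the group, and then take N8-C7. Set side by side, the two members are about the same in the mean share of their change in bond order that the two forming bonds have made, the share of its change in bond order that N8-C7 has made, the share of its change in bond order that N6-C3 has made and the synchronicity, all at the transition state. As for the place on the path, the transition state is early in both members.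

At the end of the step, with the ring closed, the reaction energy in electronic energy between the separate, relaxed molecules of the two sides at ωB97M-V/def2-TZVP//B3LYP-D3(BJ)/def2-SVP in the gas phase for the (methoxycarbonyl)methyl member, -33.8 kcal/mol, and that for the dimethoxymethyl member, -32.8 kcal/mol, are about the same.

A second pair of barriers stands beside the first: the barrier in electronic energy above the separated molecules at B3LYP-D3(BJ)/def2-SVP in the gas phase for the dimethoxymethyl member, 12.4 kcal/mol, is lower than that for the (methoxycarbonyl)methyl member, 14.1 kcal/mol.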